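The forecaster worked from the drawing alone, and every energy, length and bond order of the calculation stayed hidden from it. On the page stood the reaction `COC(=O)C[N+:5](=[CH2:6])[O-:2].CC(=O)N[CH:1]=[CH2:7]>>COC(=O)C[N:5]1[CH2:6][CH2:7][C@H:1](NC(C)=O)[O:2]1`, with the bonds that change marked, along with the level of theory and the medium.

As drawn, from left to right, this step is a 1,3-dipolar cycloaddition of a nitrone to an alkene.

Partner A is `[CH2:6]=[N+:5]([O-:2])CC(=O)OC`, which bears O2, N5 and C6, and partner B is `[CH2:7]=[CH:1]NC(C)=O`, which bears C1 and C7. In partner A, N5 is bonded to O2 and doubly bonded to C6, and a methylene chain on N5 ends in a methyl ester. N5 carries a formal plus charge and O2 a formal minus charge. Partner B has a double bond from C1 to C7, with the acetamido group on C1. Two bonds form, C6-C7 and O2-C1, so a five-membered ring closes through N5, C6, C7, C1 and O2. C6-N5 drops to a single bond, and so does C7-C1.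

The forecaster reasoned that the ester-bearing chain on N5 would pull electron density and lower the accepting orbital of the dipole. It reasoned that the acetamido nitrogen would push density onto C7. The forecaster expected C6-C7 to be clearly further along than O2-C1 at the transition state, and it thought the oxygen end would trail because the amide nitrogen would stabilize the positive character building on C1. It expected both distances to be long, with the one to oxygen the longer of the two. The forecaster argued that two sigma bonds made from two pi bonds should release much energy, so the transition state should lie early on the path. It guessed a figure for the barrier in electronic energy from the same reasoning.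

Now for the optimised structures. The path has a single stage. The saddle point has C6-C7 measuring 2.13 Å at the transition state. The forecast of 2.17 Å for C6-C7 proved 0.04 Å too long, which counts as a hit. At the oxygen end, the optimised structure has O2-C1 measuring 2.29 Å. The forecast of 2.36 Å for O2-C1 proved 0.07 Å too long, which counts as a hit. In the finished ring, the path ends with C6-C7 measuring 1.55 Å at the product end of the path and O2-C1 measuring 1.45 Å.

How far have the bonds come at the saddle point? For that question, the charges are IAO charges and the bond orders are of Wiberg's kind, in the IAO basis, at B3LYP-D3(BJ)/def2-SVP. The new bonds stand at a bond order of 0.42 for C6-C7 at the transition state and a bond order of 0.25 for O2-C1. The bonds already present in the partners carry a bond order of 1.35 for C6-N5, a bond order of 1.47 for C7-C1 and a bond order of 1.20 for N5-O2. C6-C7 has made 42% of its change in bond order, and O2-C1 has made 27% of its change in bond order. The two forming bonds have made 35% of their change in bond order on average. The blind forecast that the transition state would be early holds: this is an early transition state.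

Next, the flow of charge between the two molecules: partner A has taken up 0.08 e of charge at the transition state, and partner B has given up 0.08 e of charge at the transition state. Turning to the frontier orbitals, the gap from the HOMO of partner B to the LUMO of partner A at B3LYP-D3(BJ)/def2-SVP, 5.4 eV, is smaller than the gap from the HOMO of partner A to the LUMO of partner B at B3LYP-D3(BJ)/def2-SVP, 5.9 eV.

That leaves the energies. Unless the sentence names something else, read every energy as electronic energy at M06-2X/def2-TZVP on geometries from B3LYP-D3(BJ)/def2-SVP in the gas phase and every barrier as measured from the separated molecules. The path computed for this step runs through the exo saddle point. Getting the two molecules into shape has its price: the electronic distortion energy of partner A at B3LYP-D3(BJ)/def2-SVP in the gas phase, 15.2 kcal/mol, is larger than that of partner B, 7.1 kcal/mol. Once bent, the pair meets with an electronic interaction energy of -20.0 kcal/mol between the two distorted partners at the transition state at B3LYP-D3(BJ)/def2-SVP in the gas phase. The whole step comes with a -38.4 kcal/mol reaction energy between the separate, relaxed molecules of the two sides, in electronic energy at M06-2X/def2-TZVP//B3LYP-D3(BJ)/def2-SVP in the gas phase. For the climb itself, a first figure is a barrier that comes to 2.4 kcal/mol above the separated molecules, in electronic energy at B3LYP-D3(BJ)/def2-SVP in the gas phase. The second figure is a barrier that comes to 9.8 kcal/mol above the separated molecules, in electronic energy at M06-2X/def2-TZVP//B3LYP-D3(BJ)/def2-SVP in the gas phase. The blind forecast of 12.5 kcal/mol for the barrier in electronic energy above the separated molecules at M06-2X/def2-TZVP//B3LYP-D3(BJ)/def2-SVP in the gas phase proved 2.7 kcal/mol too high.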